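Look at what sits on the reacting atoms in `Brc1ccc([C@H:2]2[CH:7]=[CH:6][CH2:9]2)cc1>>Brc1ccc(/[CH:2]=[CH:7]/[CH:6]=[CH2:9])cc1`: C2 carries a para-bromophenyl group and one hydrogen, C7 and C6 carry one hydrogen each, and C9 carries two. The step drawn here, read from left to right, is an electrocyclic ring opening of a cyclobutene.

Where is the bromine? On the benzene ring, para to the bond from that ring to C2, so you find it on no reacting atom. That aryl group is the one substituent you have to keep track of; everything else attached to the small ring of the reactant is hydrogen.

Now take the reactant apart with me. Its small ring holds four carbons: C2, C7, C6 and C9. You walk round it like this: C2 is joined to C7 by a single bond, C7 to C6 by the double bond, C6 to C9 by a single bond, and C9 back to C2 by a single bond. C2 is also a stereocentre as drawn, with its configuration given.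

Which bonds change? You have four to follow. C2-C9 breaks, and it is the one bond on your list that is lost outright. C2-C7 rises to a double bond. C6-C9 rises to a double bond. C7-C6 drops to a single bond. Does any new pair of atoms become bonded? No: the other three changes happen between atoms already joined in the reactant.

What is new in the product, then? The small ring is gone, and you have an open chain with two double bonds, drawn as `[CH2:9]=[CH:6]/[CH:7]=[CH:2]/c1ccc(Br)cc1`. C2 now bears the aryl group and one hydrogen on a trans double bond, the stereocentre there is gone, and C9 has become a terminal methylene.

Gas phase, electronic energies, barriers from the reactant at its lowest located minimum; the geometries come from B3LYP-D3(BJ)/def2-SVP. This step's barrier is 27.3 kcal/mol at B3LYP/def2-SVP and 27.3 kcal/mol at B3LYP-D3(BJ)/def2-SVP: it moves by 0.0 kcal/mol. The class's own record, 208 steps computed alike: a median move of -0.7 kcal/mol, eight of ten from -1.0 kcal/mol to +0.1 kcal/mol: this step lies inside that span. The barrier at B3LYP/def2-SVP with the class's median added came within 0.8 kcal/mol of the barrier at B3LYP-D3(BJ)/def2-SVP in eight of ten or more of these steps: allow for as much on a next step of the class. For this step too the sum came within the allowance: 26.6 kcal/mol, 0.7 kcal/mol from its barrier at B3LYP-D3(BJ)/def2-SVP; with nothing added the two barriers lie 0.0 kcal/mol apart; this step is one of the 208 steps counted.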